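Note to self: start with the groups on and around the reacting atoms, as drawn: `CC/[N:3]=[C:2](\C(C)C)[N:9](C)[C:6](C)=O>>CC[N:3](/[C:2](C(C)C)=[N:9]/C)[C:6](C)=O`. As drawn, from left to right, this step is a 1,3-shift of an acyl group between the two nitrogens of an amidine. C2 is the amidine carbon: it carries an isopropyl group and stands between the two nitrogens. N3 has an ethyl group and the double bond to C2. N9 has a single bond to C2 and two further groups, a methyl group and the acetyl group. That acetyl group is the one to watch. Its carbonyl carbon is C6, which bears a methyl group and a doubly bonded oxygen. So on the reactant side N9 has three carbon neighbours and N3 has two. Neither structure carries a formal charge, and both have the same atoms, so this is one molecule rearranging with no atom added or removed. The isopropyl group stays on C2, the ethyl group stays on N3, and the methyl group stays on N9. The oxygen and the methyl group of the acetyl unit stay on C6 as well. C2 has the same three neighbours on both sides of the arrow, the isopropyl carbon and the two nitrogens. Four bonds change. C6-N3 forms and C6-N9 breaks. N9-C2 rises to a double bond and C2-N3 drops to a single bond. What is new in the product: N3 bears the ethyl and acetyl groups, and N9 bears its methyl group beside the double bond to C2. On geometries from B3LYP-D3(BJ)/def2-SVP throughout: electronic energies in the gas phase, with barriers from the reactant at its lowest located minimum. Between B3LYP-D3(BJ)/def2-SVP and B3LYP-D3(BJ)/def2-TZVP this step's barrier moves by +0.1 kcal/mol: from 28.5 kcal/mol to 28.6 kcal/mol. The class's own record, 49 steps computed alike: a median move of +0.2 kcal/mol, eight of ten from -0.4 kcal/mol to +1.0 kcal/mol: this step lies inside that span. The class's median move, +0.2 kcal/mol, is small: what counts on a next step of this class computed alike is the allowance: the barrier at B3LYP-D3(BJ)/def2-SVP with the median added came within 0.8 kcal/mol of the barrier at B3LYP-D3(BJ)/def2-TZVP in eight of ten or more of these steps. For this step too the sum came within the allowance: 28.7 kcal/mol, 0.1 kcal/mol from its barrier at B3LYP-D3(BJ)/def2-TZVP; with nothing added the two barriers lie 0.1 kcal/mol apart; this step is one of the 49 steps counted.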